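Start with what sits where in the drawing: `Brc1ccc(/[CH:9]=[S+:2]/[O-:1])cc1.C[C:3]#[C:6]Br>>C[C:3]1=[C:6](Br)[O:1][S:2][C@@H:9]1c1ccc(Br)cc1`. In the sulfine, C9 carries one hydrogen and a para-bromophenyl ring. S2 stands next to C9, carries the formal positive charge and is bonded to O1, which carries the formal negative charge. In the alkyne, C3 carries a methyl group and C6 carries a bromine atom.

As drawn, from left to right, this step is a 1,3-dipolar cycloaddition of a sulfine (a thiocarbonyl oxide) to an alkyne.

Two bonds form, C9-C3 and O1-C6. C9-S2 drops to a single bond. The triple bond C3-C6 becomes a double bond. The product holds a ring of five atoms: O1, S2, C9, C3 and C6. The bromine stays on C6, the methyl group stays on C3, and the aryl ring stays on C9.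

How high should the climb to that ring be? The forecaster reasoned that the aryl ring on the dipole and the bromine on the alkyne should give a moderate match of frontier orbitals. The forecaster thought that alkynes were sluggish partners. It reasoned that the sulfine should lose its conjugation with the aryl ring as C9 pyramidalizes. The forecaster concluded that this should be no fast, low-barrier step.

What should the whole step release? The forecaster argued that turning two pi bonds into two sigma bonds should pay off. It reasoned that the oxygen-sulfur single bond in the ring should be weak. The forecaster judged that the energy released should stay moderate.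

For the figures that follow, the level is ωB97M-V/def2-TZVP//B3LYP-D3(BJ)/def2-SVP in the gas phase and the energies are given in electronic energy, unless something else is named; a barrier is counted from the separated molecules. The calculation puts the saddle point at a barrier of 20.9 kcal/mol in electronic energy above the separated molecules at ωB97M-V/def2-TZVP//B3LYP-D3(BJ)/def2-SVP in the gas phase. On the height of this climb, the blind forecast of 22.0 kcal/mol for the barrier in electronic energy above the separated molecules at ωB97M-V/def2-TZVP//B3LYP-D3(BJ)/def2-SVP in the gas phase came out 1.1 kcal/mol too high, which counts as a hit.

Now the starting point of the count. Begin with the pair already in contact, and the same saddle point carries a barrier of 26.3 kcal/mol in electronic energy above the complex of the two partners at ωB97M-V/def2-TZVP//B3LYP-D3(BJ)/def2-SVP in the gas phase. Counted from the complex of the two partners the barrier in electronic energy at B3LYP-D3(BJ)/def2-SVP in the gas phase is 7.0 kcal/mol higher than counted from the separated molecules. Keep basis-set superposition in mind: with a double-zeta basis, partners that sit close use each other's basis functions, so the complex and the saddle point both come out a few kcal/mol too low relative to the separated molecules.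

Now keep the geometries and change the method. With the saddle point and the minima on both sides kept as optimised at B3LYP-D3(BJ)/def2-SVP, the barrier in electronic energy above the separated molecules in the gas phase comes to 11.6 kcal/mol at B3LYP-D3(BJ)/def2-SVP, 18.4 kcal/mol at B3LYP-D3(BJ)/def2-TZVP, 16.8 kcal/mol at ωB97X-D/def2-SVP, 23.9 kcal/mol at ωB97X-D/def2-TZVP and 20.9 kcal/mol at ωB97M-V/def2-TZVP. Taking the shifts one at a time, in electronic energy in the gas phase, the change from B3LYP-D3(BJ)/def2-SVP to B3LYP-D3(BJ)/def2-TZVP//B3LYP-D3(BJ)/def2-SVP raises the barrier, counted from the separated molecules, by 6.8 kcal/mol. Next, in electronic energy in the gas phase, the change from B3LYP-D3(BJ)/def2-SVP to ωB97X-D/def2-SVP//B3LYP-D3(BJ)/def2-SVP raises the barrier, counted from the separated molecules, by 5.2 kcal/mol. Then, in electronic energy in the gas phase, the change from B3LYP-D3(BJ)/def2-SVP to ωB97X-D/def2-TZVP//B3LYP-D3(BJ)/def2-SVP raises the barrier, counted from the separated molecules, by 12.3 kcal/mol.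

Where does the step lead? The calculation finds a reaction energy of -55.3 kcal/mol in electronic energy between the separate, relaxed molecules of the two sides at ωB97M-V/def2-TZVP//B3LYP-D3(BJ)/def2-SVP in the gas phase. The path shows a reaction energy of -49.9 kcal/mol in electronic energy between the minima at the two ends of the path at ωB97M-V/def2-TZVP//B3LYP-D3(BJ)/def2-SVP in the gas phase. The same path has a reaction energy of -56.6 kcal/mol in electronic energy between the minima at the two ends of the path at B3LYP-D3(BJ)/def2-SVP in the gas phase. The blind forecast of -29.0 kcal/mol for the reaction energy in electronic energy between the separate, relaxed molecules of the two sides at ωB97M-V/def2-TZVP//B3LYP-D3(BJ)/def2-SVP in the gas phase came out 26.3 kcal/mol too high.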